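Which end of the azide bonds to which end of the alkyne here, and what do the two pairings look like at the transition state?

Start with the two molecules as drawn. In `O=[N+]([O-])c1cccc([N:6]=[N+:3]=[N-:7])c1` the azide chain runs N6, N3, N7: N6 carries the benzene ring with its nitro group, N3 stands in the middle, and N7 is the free end. In `C[C:4]#[C:2]c1ccoc1` the triple bond joins C4 and C2: C4 carries a methyl group and C2 carries the furan ring. The reacting atoms are the two ends of the azide chain and the two alkyne carbons, and there are two ways to pair them.

On path 1, N6-C4 and N7-C2 form, as drawn in `O=[N+]([O-])c1cccc([N:6]=[N+:3]=[N-:7])c1.C[C:4]#[C:2]c1ccoc1>>C[c:4]1[n:6](-c2cccc([N+](=O)[O-])c2)[n:3][n:7][c:2]1-c1ccoc1`. This gives `C[c:4]1[c:2](-c2ccoc2)[n:7][n:3][n:6]1-c1cccc([N+](=O)[O-])c1`, where the methyl-bearing carbon is bonded to the nitrogen that holds the benzene ring. On path 2, N6-C2 and N7-C4 form, as drawn in `O=[N+]([O-])c1cccc([N:6]=[N+:3]=[N-:7])c1.C[C:4]#[C:2]c1ccoc1>>C[c:4]1[n:7][n:3][n:6](-c2cccc([N+](=O)[O-])c2)[c:2]1-c1ccoc1`. This gives `Cc1nnn(-c2cccc([N+](=O)[O-])c2)c1-c1ccoc1`, where the furan-bearing carbon is bonded to that nitrogen. Each product contains a five-membered ring of three nitrogens and two carbons.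

That leaves three questions. How far apart are the reacting atoms at each saddle point? How high is each barrier? What separates the two paths?

Take path 1 and its ring of five reacting atoms. There, N6-C4 at the transition state of path 1, 2.31 Å, is longer than N7-C2, 2.11 Å. Path 2 also has a ring of five reacting atoms, and there N6-C2 at the transition state of path 2, 2.34 Å, is longer than N7-C4, 2.08 Å.

A word on conventions before going on: the charges are IAO charges and the bond orders are of Wiberg's kind, in the IAO basis, at B3LYP-D3(BJ)/def2-SVP. And how far along the path do these saddle points stand? In the calculation, the transition state is early in both paths.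

Now the energies. Unless something else is named, an energy here is an electronic energy at ωB97M-V/def2-TZVP on geometries from B3LYP-D3(BJ)/def2-SVP in the gas phase and a barrier is counted from the separated molecules. Setting the two paths from their common zero side by side, from path 2 to path 1 the barrier in electronic energy above the separated molecules at ωB97M-V/def2-TZVP//B3LYP-D3(BJ)/def2-SVP in the gas phase goes up by 2.5 kcal/mol, from 18.4 kcal/mol to 20.9 kcal/mol. Path 2 is favoured over path 1, of the paths computed.

What, then, sets the two paths apart? Begin with the products: the reaction energy in electronic energy between the separate, relaxed molecules of the two sides at ωB97M-V/def2-TZVP//B3LYP-D3(BJ)/def2-SVP in the gas phase on path 2, -70.4 kcal/mol, and that on path 1, -70.4 kcal/mol, are about the same. Turn next to the ends of the azide chain at the saddle points: the two paths are about the same in the charge on N6 and the charge on N7, all at the transition state.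

And the two alkyne carbons? The calculation places a charge of 0.01 e on C4 at the transition state of path 1 and a charge of -0.06 e on C2. Alongside these stand a charge of -0.02 e on C4 at the transition state of path 2 and a charge of -0.03 e on C2.

The geometry calculation has barriers of its own: the barrier in electronic energy above the separated molecules at B3LYP-D3(BJ)/def2-SVP in the gas phase on path 1, 14.8 kcal/mol, is higher than that on path 2, 11.8 kcal/mol.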